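`Br[C:6]#[N+:1][O-:2].COC(=O)[C:8]#[C:9]C(C)(C)C`

Let us start with the ring in which the bonds change: at the saddle point the reacting atoms O2, N1, C6, C9 and C8 form a ring of five atoms. We write the whole step on the board as `Br[C:6]#[N+:1][O-:2].COC(=O)[C:8]#[C:9]C(C)(C)C>>COC(=O)[c:8]1[o:2][n:1][c:6](Br)[c:9]1C(C)(C)C`. One partner is `Br[C:6]#[N+:1][O-:2]`, a linear chain in which C6 carries the bromine, N1 carries the formal positive charge and O2 the formal negative one. The other partner is `COC(=O)[C:8]#[C:9]C(C)(C)C`, an alkyne with the methyl ester group on C8 and the tert-butyl group on C9.

Now we read off what has to happen. C6-C9 forms and O2-C8 forms, and with these two new bonds the chain and the alkyne are joined at both ends. The product `COC(=O)[c:8]1[o:2][n:1][c:6](Br)[c:9]1C(C)(C)C` has the bromine on C6 next to the tert-butyl group on C9, and the ester group on C8 next to the ring oxygen O2.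

All the geometries we talk about, the saddle point's and those of the minima on both sides, were optimised at B3LYP-D3(BJ)/def2-SVP in the gas phase. The other levels are single points on those same structures. So our questions are these. How high is the barrier of this step? What does the number become when we keep the structures and change only the level?

Before any energy goes on the board we fix the convention: energies are given in electronic energy at B3LYP-D3(BJ)/def2-SVP in the gas phase, unless something else is named, and a barrier is counted from the separated molecules.

We take the shifts before the barriers, and we order the levels by their names. We begin with the three that share a family name with the geometry's own level. Going from B3LYP-D3(BJ)/def2-SVP to B3LYP/6-31G(d)//B3LYP-D3(BJ)/def2-SVP, in electronic energy in the gas phase, raises the barrier, counted from the separated molecules, by 6.1 kcal/mol. With the same small basis set but with the correction term in the name, going from B3LYP-D3(BJ)/def2-SVP to B3LYP-D3(BJ)/6-31G(d)//B3LYP-D3(BJ)/def2-SVP, in electronic energy in the gas phase, lowers the barrier, counted from the separated molecules, by 2.5 kcal/mol. For the triple-zeta single point, going from B3LYP-D3(BJ)/def2-SVP to B3LYP-D3(BJ)/def2-TZVP//B3LYP-D3(BJ)/def2-SVP, in electronic energy in the gas phase, raises the barrier, counted from the separated molecules, by 2.3 kcal/mol.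

Then come the two remaining names. Going from B3LYP-D3(BJ)/def2-SVP to M06-2X/6-31G(d)//B3LYP-D3(BJ)/def2-SVP, in electronic energy in the gas phase, raises the barrier, counted from the separated molecules, by 4.4 kcal/mol. And for the final entry in our row, going from B3LYP-D3(BJ)/def2-SVP to PBE0-D3(BJ)/def2-TZVP//B3LYP-D3(BJ)/def2-SVP, in electronic energy in the gas phase, raises the barrier, counted from the separated molecules, by 2.9 kcal/mol.

With the shifts written down, we put the barriers themselves beside them: on the geometries optimised at B3LYP-D3(BJ)/def2-SVP, the saddle point's and those of the minima on both sides, the barrier in electronic energy above the separated molecules in the gas phase comes to 9.2 kcal/mol at B3LYP-D3(BJ)/def2-SVP, 15.2 kcal/mol at B3LYP/6-31G(d), 6.6 kcal/mol at B3LYP-D3(BJ)/6-31G(d), 11.5 kcal/mol at B3LYP-D3(BJ)/def2-TZVP, 13.5 kcal/mol at M06-2X/6-31G(d) and 12.1 kcal/mol at PBE0-D3(BJ)/def2-TZVP.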